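`CO[C@@H:2]1[C:8](=O)[CH:1]=[C:9]1c1ccc(Br)cc1>>CO/[CH:2]=[C:9](/c1ccc(Br)cc1)[CH:1]=[C:8]=O`

`CO[C@@H:2]1[C:8](=O)[CH:1]=[C:9]1O[Si](C)(C)C>>CO/[CH:2]=[C:9](/O[Si](C)(C)C)[CH:1]=[C:8]=O`

The pair shown is made of two reactions of a single class: from left to right as drawn, an electrocyclic ring opening of a cyclobutenone to a vinylketene each time.

The single change between the two structures is the group on C9: the 4-bromophenyl member carries a benzene ring there, joined through a ring carbon and with bromine at the para position, and the trimethylsiloxy member carries an oxygen bonded to a silicon with three methyl groups. On the left-hand side of each reaction stands a cyclobutenone, a four-membered carbon ring with a ketone group, one ring double bond and a methoxy group. Around the ring run C2, which bears the methoxy group, C8, the carbonyl carbon, C1, which bears a hydrogen, and C9. On the right-hand side of each reaction stands an open-chain vinylketene. In both members C8-C2 breaks, and the ring is gone. C1-C9 drops to a single bond. C8-C1 rises to a double bond, and C8 is now the ketene carbon. C9-C2 rises to a double bond, and this places the methoxy group on an alkene carbon. The changed group stands on C9 on both sides, directly on an atom whose bonds change. Its bromine or silicon lies further off.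

What is compared throughout is the electronic reaction energy in the gas phase; at neither level is a structure relaxed again: reactants and products stand as optimised at B3LYP-D3(BJ)/def2-SVP; both reaction energies are defined alike: the difference between the reactant and the product, each at its lowest located minimum, with the left-hand side subtracted; a difference of 1.0 kcal/mol or less is too close to call; above that, the lower reaction energy is the more negative or less positive one.

The 4-bromophenyl member has a reaction energy of -3.4 kcal/mol at M06-2X/def2-TZVP, the trimethylsiloxy member one of 2.8 kcal/mol, so that the 4-bromophenyl member lies 6.2 kcal/mol lower.

At ωB97M-V/def2-TZVP the reaction energy of the 4-bromophenyl member is -1.3 kcal/mol and that of the trimethylsiloxy member 5.5 kcal/mol; the two differ by 6.8 kcal/mol, with the 4-bromophenyl member the lower.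

Run the trimethylsiloxy member's reaction forwards and the 4-bromophenyl member's backwards, on paper: the energy of that exchange is the trimethylsiloxy member's reaction energy less the 4-bromophenyl member's.

Putting ωB97M-V/def2-TZVP in place of M06-2X/def2-TZVP shifts the 4-bromophenyl member's reaction energy by +2.1 kcal/mol and the trimethylsiloxy member's by +2.7 kcal/mol; with its sign, the difference is +6.2 kcal/mol before and +6.8 kcal/mol after the change, 0.6 kcal/mol apart.

The count for this class covers 350 pairs built from 307 reactions: the median sizes are 2.4 kcal/mol for the shift of a reaction energy and 0.3 kcal/mol for the change of a difference; in eight pairs out of ten the change stays at 0.6 kcal/mol or less; a lower member can be named at M06-2X/def2-TZVP in 247 pairs: at ωB97M-V/def2-TZVP the same member is lower in 229, the other in none, and the call is too close in 18; this pair is part of that count.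

If a further pair from the class is to be judged, no correction is applied: the difference at M06-2X/def2-TZVP is taken over at ωB97M-V/def2-TZVP, and eight times out of ten that misses by 0.6 kcal/mol or less; of the 247 ranked pairs the ranking survives in 229; one reaction energy alone shifts by 2.4 kcal/mol in the median, at least double the 0.3 kcal/mol of a difference; the 0.6 kcal/mol reflects how the differences scatter, not how accurate either level is.

For this pair the rule is off by 0.6 kcal/mol, a miss within the 0.6 kcal/mol that covers eight pairs in ten; the 4-bromophenyl member stays the lower member, at M06-2X/def2-TZVP and at ωB97M-V/def2-TZVP.

How often such an estimate holds was counted on some computed cases of the class; for further cases it may hold less often.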